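Groups on the reacting atoms, read off the drawing: `[H]/N=C\[N+:4](N)([O-:7])[CH2:5]C>>[H]/N=C\[N:4](N)[O:7][CH2:5]C`.

The bonds that change in this step: a carbon-oxygen bond forms and a carbon-nitrogen bond breaks; the members of its class, steps that start from one molecule, drawn from a public data set and recomputed here, share this pattern. The class takes in which changing bonds share an atom and leaves out all else in a structure; in size the members go up to 10 non-hydrogen atoms.

The reactant is an open chain, neutral overall, with no ring anywhere. N4 is the hub: this nitrogen carries four substituents and a formal plus charge. Two of the four are reacting atoms, O7 and C5. The other two are an amino group and a methine carbon, which is double-bonded to a nitrogen bearing one hydrogen. O7 is terminal, bonded to N4 alone, and it carries the formal minus charge, right next to the plus charge. C5 is the methylene carbon of an ethyl group on N4. O7 and C5 are both bonded to N4, and in the reactant they are not bonded to each other. In this step the ethyl group shifts from nitrogen to oxygen through C5: C5-N4 breaks and C5-O7 forms. What is new in the product is an ethoxy group on N4, held through O7, which now bears both N4 and C5. N4 now has three substituents and no formal charge, and O7 has no formal charge either.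

Counted from the minimum at the reactant end of the path: electronic energies, gas phase, geometries from B3LYP-D3(BJ)/def2-SVP throughout. This step's barrier is 56.3 kcal/mol at B3LYP-D3(BJ)/def2-SVP and 57.8 kcal/mol at ωB97M-V/def2-TZVP: it moves by +1.5 kcal/mol. Of its class 145 steps are computed alike: for them that move has a median of +0.6 kcal/mol, and eight of ten lie between -2.4 kcal/mol and +2.8 kcal/mol: this step lies inside that span. The class moves by +0.6 kcal/mol in the median, by less than its allowance; on a single step the median may help or not; for a next step of this class computed alike, add the class's median to its barrier at B3LYP-D3(BJ)/def2-SVP and allow 3.0 kcal/mol either way for the barrier at ωB97M-V/def2-TZVP: in the class itself that held for eight of ten or more of the steps. Taken as it is, this step's barrier at B3LYP-D3(BJ)/def2-SVP misses the one at ωB97M-V/def2-TZVP by 1.5 kcal/mol; with the median added the sum reads 56.9 kcal/mol and misses by 0.9 kcal/mol: within the allowance. This step is itself among the 145 steps counted.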